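`CC(=O)[CH:1]=[N+:5]=[N-:3].CCC(=O)/[CH:2]=[CH:7]/C`

Student: What happens, bond by bond, when this diazo compound and this alkene combine into a ring?

Tutor: Start from the ring of five atoms in which the bonds change: C1, N5, N3, C2 and C7. Here is the reaction as drawn, with those labels: `CC(=O)[CH:1]=[N+:5]=[N-:3].CCC(=O)/[CH:2]=[CH:7]/C>>CCC(=O)[C@@H:2]1[N:3]=[N:5][C@@H:1](C(C)=O)[C@H:7]1C`. As drawn, from left to right, this step is a 1,3-dipolar cycloaddition of a diazo compound to an alkene.

Let us read the structures slowly, one molecule at a time. Take `CC(=O)[CH:1]=[N+:5]=[N-:3]`. C1 carries an acetyl group and one hydrogen and is bonded to N5, and N5 is bonded to the end nitrogen N3. As drawn, N5 bears a positive formal charge and N3 a negative one. Now take `CCC(=O)/[CH:2]=[CH:7]/C`. C2 and C7 are joined by a carbon-carbon double bond; C2 carries a propanoyl group and C7 a methyl group.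

In `CCC(=O)[C@@H:2]1[N:3]=[N:5][C@@H:1](C(C)=O)[C@H:7]1C` the ring is closed: C1 is bonded to C7, C7 to C2, C2 to N3, N3 to N5, and N5 to C1. Count the ring atoms and you find the same five. N5-N3 is drawn double on both sides of the arrow, and the product as drawn carries no formal charges. The acetyl group stays on C1, the propanoyl group on C2 and the methyl group on C7. Two bonds form: C1-C7 and N3-C2. C7-C2 drops to a single bond. C1-N5 drops to a single bond as well.

For the energy and the path itself we turn to the calculation. Throughout, unless something else is named, an energy here is an electronic energy at B3LYP-D3(BJ)/def2-SVP in the gas phase and a barrier is counted from the complex of the two partners. For the bonds, charges are IAO charges and bond orders are Wiberg bond orders in the IAO basis. The path has a single stage.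

Along that path, keep your eye on C1-C7 and N3-C2, the two bonds being made. 27% into the stretch of the path in which the bonds change, the electronic energy at B3LYP-D3(BJ)/def2-SVP in the gas phase stands at 17.7 kcal/mol above the complex of the two partners; C1-C7 is 2.29 Å long (bond order 0.23), N3-C2 is 2.44 Å long (0.15).

Where does the transition state lie in that stretch? 40% of the stretch of the path in which the bonds change lies before the transition state.

How high does the saddle point stand? The calculation gives a barrier that comes to 20.0 kcal/mol in electronic energy above the complex of the two partners at B3LYP-D3(BJ)/def2-SVP in the gas phase, alongside a barrier that comes to 21.6 kcal/mol in electronic energy above the complex of the two partners at ωB97M-V/def2-TZVP//B3LYP-D3(BJ)/def2-SVP in the gas phase.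

What does the change in bond order say about its position? The two forming bonds have made 37% of their change in bond order at the transition state, on average: by that measure (under 40% early, over 60% late) it is early; where it lies on the way, in per cent of the stretch, is another measure.

Return now to the atoms C1 and C7, and to N3 and C2, at another point of the path. 50% into the stretch of the path in which the bonds change, the electronic energy at B3LYP-D3(BJ)/def2-SVP in the gas phase stands at 18.6 kcal/mol above the complex of the two partners; C1-C7 is 1.98 Å long (bond order 0.59), N3-C2 is 2.22 Å long (0.40). The path goes on beyond the point at 50% of that stretch: the energy there is still 31.3 kcal/mol above the minimum at the product end of the path. The step as a whole shows a reaction energy of -12.7 kcal/mol in electronic energy between the minima at the two ends of the path at B3LYP-D3(BJ)/def2-SVP in the gas phase. With the geometries unchanged, a better level, ωB97M-V/def2-TZVP, gives this step a reaction energy of -21.2 kcal/mol.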